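A methyl group on one bridgehead carbon and a single hydrogen on the other stand out in the drawing of the step, `COC(=O)[C@]1(SC)C[C@@:8]2(C)[N:3]=[N:1][C@@H:7]1[N:2]=[N:4]2>>COC(=O)[C@]1(SC)C[C:8](C)=[N:3][N:1]=[CH:7]1.[N:2]#[N:4]`. As drawn, from left to right, this step is a retro-Diels-Alder loss of dinitrogen from the bicyclic adduct of an azine and an alkene.

The reactant, `COC(=O)[C@]1(SC)C[C@:8]2(C)[N:4]=[N:2][C@H:7]1[N:1]=[N:3]2`, has C8 and C7 as its bridgeheads, and three bridges of two atoms each run between them. One bridge is the nitrogen pair N3 and N1, joined by a double bond, with N3 on C8 and N1 on C7. The second is the nitrogen pair N4 and N2, also joined by a double bond, with N4 on C8 and N2 on C7. The third is a two-carbon bridge: a methylene group on C8, bonded to a quaternary carbon on C7. Any two of these bridges, with the bridgeheads, make a six-membered ring.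

The substituents are spread unevenly over this frame. C8 carries the methyl group, and its remaining bonds go to N3, N4 and the methylene carbon. C7 carries the hydrogen, and its remaining bonds go to N1, N2 and the quaternary carbon. That quaternary carbon bears a methyl ester group and a methylthio group. Neither group stands on a bridgehead: the sulfur and the carbonyl carbon each lie two bonds from C7, and the methylene carbon separates the quaternary carbon from C8. The four nitrogen atoms carry no substituent at all.

Two bonds break, C8-N4 and N2-C7. Both belong to the same nitrogen bridge, which leaves as dinitrogen, `[N:2]#[N:4]`, and within it N4-N2 rises to a triple bond. What remains is `COC(=O)[C@@]1(SC)[CH:7]=[N:1][N:3]=[C:8](C)C1`, a single six-membered ring of C8, N3, N1, C7, the quaternary carbon and the methylene carbon. In this ring C8-N3 rises to a double bond, C7-N1 rises to a double bond, and N1-N3 drops to a single bond. C8 keeps its methyl group and C7 its hydrogen, and the ester and methylthio groups stay on the quaternary carbon, next to C7.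

A bond's progress is the share made of its change in Wiberg bond order from end to end of the path; the energies, electronic, in the gas phase, at B3LYP-D3(BJ)/def2-SVP, count from the minimum at the reactant end of the path. 7.6 kcal/mol is the barrier, -37.7 kcal/mol the reaction energy. The saddle point has C8-N4 at 1.79 Å (bond order 0.57) and N2-C7 at 1.79 Å (bond order 0.59). There the two breaking bonds have come 39% of their way on the mean; in its class, 376 steps computed alike, the median is 39% and eight of ten lie between 36% and 42%: this step lies inside that span. These steps split at their median reaction energy, -35.3 kcal/mol: the more downhill half has its saddle points at a median of 38%, the other half at 39%: within a point of each other: in this class the two halves do not part; this step is of the more downhill half. Three classes, computed alike and ordered by their median reaction energies, each with that median and, behind it, the median of how far the bonds have come at its saddle points: this step's class, 376 steps: -35.3 kcal/mol, 39%; a hetero-Diels-Alder reaction of a diene with a heterodienophile, 617 steps: -15.4 kcal/mol, 43%; a four-centre beta-elimination of a 2-substituted ethylsilane, 117 steps: -7.2 kcal/mol, 54%. A next step of this step's class has 3 points to allow for around the class's median: eight of ten or more of its steps keep within that.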